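The question is which bonds change in the step `C[n:7]1[n:4][c:6](-c2ccc(Cl)cc2)[o:9][c:3]1=O>>C[N-:7][N+:4]#[C:6]c1ccc(Cl)cc1.O=[C:3]=[O:9]`, and how far its computed barrier shifts. In the reactant `C[n:7]1[n:4][c:6](-c2ccc(Cl)cc2)[o:9][c:3]1=O`, a methyl group sits on N7, a para-chlorophenyl group sits on C6, and C3 bears a carbonyl oxygen; N4 and O9 carry no substituent. As drawn, from left to right, this step is a loss of carbon dioxide from a 1,3,4-oxadiazol-2(3H)-one to a nitrile imine. The drawn ring is five-membered, with the atoms N7, N4, C6, O9 and C3 in that sequence, and C3 closes it back onto N7. Two bonds break: C6-O9 and N7-C3. The small product `O=[C:3]=[O:9]` consists of C3, O9 and the carbonyl oxygen, and in it C3-O9 rises to a double bond. The other product `C[N-:7][N+:4]#[C:6]c1ccc(Cl)cc1` is an open chain, and in it C6-N4 rises to a triple bond. Its formal charges stand on the two nitrogens: minus on N7, plus on N4. In this chain, N7 has two neighbours, the methyl carbon and N4, and C6 has two neighbours, N4 and a carbon of the aryl ring.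

No structure was relaxed in a solvent model: each such model acts on the gas-phase geometries as they are; every barrier is taken from the reactant at its lowest located minimum; all barriers rest on electronic energies from B3LYP-D3(BJ)/def2-SVP. From a conductor-like polarizable continuum model of acetonitrile to the SMD (solvation model based on density) continuum model of acetonitrile this step's barrier goes from 51.2 kcal/mol to 52.0 kcal/mol, a shift of +0.8 kcal/mol with the change of model. In the class as counted, 111 steps, the shifts centre on a median of +0.5 kcal/mol, with eight of ten inside +0.2 kcal/mol to +0.8 kcal/mol; this step is one of the counted; it lies at the upper edge of that span. With a further step of the class in view, the barrier in the conductor-like model of acetonitrile plus 0.5 kcal/mol serves as the estimate of the one in the SMD model of acetonitrile, in most cases within 0.3 kcal/mol (so far does the span reach from its median); the margin takes up the spread of the shift: how near a continuum model comes to a real solvent is another matter; at 0.3 kcal/mol the margin is over half of the median's 0.5 kcal/mol: the rule says which way the barrier shifts rather than how far. Carried out on this step, the rule gives 51.2 kcal/mol plus 0.5 kcal/mol, that is 51.7 kcal/mol, while the SMD model of acetonitrile gives 52.0 kcal/mol; the gap, 0.3 kcal/mol, lies inside the margin; the barrier in the conductor-like model of acetonitrile, left as it is, lies 0.8 kcal/mol from the value computed in the SMD model of acetonitrile.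

How often such an estimate holds was counted on some computed cases of the class; for further cases it may hold less often.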